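What stands around the reacting atoms in `[H]/N=[C:5](\N)[C:9](C)(C)[C:1](C)=[O:6]`? C9 is a quaternary carbon: it bears two methyl groups and is bonded to both C5 and C1. C5 is the central carbon of an amidine unit, double-bonded to an imine nitrogen that carries one hydrogen and single-bonded to an amino group. C1 is the carbon of an acetyl group, with a methyl group on it and a double bond to O6. No hydrogen sits on C9.

Which bonds can change? Channel 2 is drawn as `[H]/N=[C:5](\N)[C:9](C)(C)[C:1](C)=[O:6]>>[H]/N=[C:5](\N)[O:6][C:1](C)=[C:9](C)C`. Here C5-O6 forms and C9-C5 breaks, C9-C1 rises to a double bond and C1-O6 drops to a single bond. The product side is one molecule, with C5 bonded to O6 in place of C9.

Channel 1 is drawn as `[H]/N=[C:5](\[NH2:8])[C:9](C)(C)[C:1](C)=O>>C[C:9](C)=[C:5]=N.C[C:1](=O)[NH2:8]`, where the amino nitrogen carries the label N8. Here C1-N8 forms, C9-C1 breaks and C5-N8 breaks, and C9-C5 rises to a double bond. The product side is two molecules: an amide that holds C1 and N8, and a ketenimine that holds C9 and C5. In both channels the reacting atoms form a ring of four atoms at the transition state.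

What would one expect from these structures alone? The forecaster pictured channel 2 as a swing of C5 from C9 to O6. It reasoned that a migrating carbon would have no lone pair to bridge with. It expected a poorly delocalised ring at that saddle point. It judged that O6 would be a weak site for a carbon electrophile. It thought that C5 would be too little electron-poor to be attracted there. It reasoned that the product of this channel would offer little pull compared with an amide.

For channel 1 the forecaster reasoned that the lone pair of N8 would find a real acceptor in the carbonyl at C1. It expected a strongly polar saddle point. It thought that the electrons of the breaking C9-C1 bond would flow into the new cumulated double bond. It reasoned that the amide would be a very stable fragment. It thought that the two methyl groups on C9 would help the developing cumulene. The forecaster expected that channel 1 would have the lower barrier. It guessed a figure for the gap too.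

Now the energies. Unless something else is named, an energy here is an electronic energy at B3LYP-D3/TZVP in the gas phase, and a barrier is counted from the reactant as the data set optimised it on its own. The energies are the RGD1 data set's own, at B3LYP-D3/TZVP; the set assigned each saddle point to its reaction with a trained classifier and reports no path followed from any of them at a DFT level; bond orders and charges are ours, at B3LYP-D3(BJ)/def2-SVP on the data set's geometries. The blind forecast that channel 1 would have the lower barrier holds: the barrier in electronic energy at B3LYP-D3/TZVP in the gas phase (above the reactant as the data set optimised it on its own) on channel 1, 62.0 kcal/mol, is lower than that on channel 2, 75.9 kcal/mol. On the size of the gap: the blind forecast of 12.0 kcal/mol for the gap by which channel 1 would lie below the other, both barriers taken in electronic energy at B3LYP-D3/TZVP in the gas phase (above the reactant as the data set optimised it on its own), came out 1.9 kcal/mol too small, which counts as a hit.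

How do the two barriers stand side by side? Channel 1 has the lower barrier of the two channels told here, and the barrier in electronic energy at B3LYP-D3/TZVP in the gas phase (above the reactant as the data set optimised it on its own) of channel 2 lies 13.9 kcal/mol above that of channel 1.

And the two product sides? The reaction energy in electronic energy at B3LYP-D3/TZVP in the gas phase (between the molecules of the two sides, each as the data set optimised it on its own) on channel 2, 12.1 kcal/mol, is lower than that on channel 1, 20.0 kcal/mol. At this level, the forecaster's guess that the side with the amide would offer the greater pull does not hold.

What do the saddle points themselves look like? By bond order is meant the Wiberg bond order in the IAO basis, at B3LYP-D3(BJ)/def2-SVP on the data set's geometries. The saddle point of channel 2 shows lengths of 1.72 Å for C5-O6 and 2.10 Å for C9-C5 at the transition state of channel 2. On the bond orders of these two bonds: C5-O6 has made 53% of its change in bond order, and C9-C5 has made 61% of its change in bond order.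

In channel 1 three labelled bonds have lengths to give, and the optimised structure has lengths of 1.57 Å for C1-N8 and 2.47 Å for C9-C1 and 1.55 Å for C5-N8 at the transition state of channel 1. Their bond orders come next: C1-N8 has made 63% of its change in bond order, C9-C1 has made 78% of its change in bond order, and C5-N8 has made 32% of its change in bond order. Setting the bond that forms and the two that break beside one another: at the transition state of channel 1, C1-N8 is further along than C5-N8, and at the transition state of channel 1, C9-C1 is further along than C5-N8.

Where does each saddle point stand between reactant and product? The transition state is central in both channels.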